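Which bonds have to be made and broken, and between which labelled atoms, to get from the left side to the right side of `C[C:11]1=[C:9](c2ccccc2)[C@@:5]2(F)[C:1](=O)[O:3][C@@H:7]1[CH:2]=[CH:8]2>>O=[C:1]=[O:3].C[c:11]1[cH:7][cH:2][cH:8][c:5](F)[c:9]1-c1ccccc1`?

The step drawn here, read from left to right, is a retro-Diels-Alder loss of carbon dioxide from the bicyclic adduct of a 2-pyrone and an alkyne.

Two bonds break: C5-C1 and C7-O3. No pair of atoms that stands unbonded in the adduct is bonded on the product side.

What does the left side hold? The reactant `C[C:11]1=[C:9](c2ccccc2)[C@:5]2(F)[CH:8]=[CH:2][C@H:7]1[O:3][C:1]2=O` is a single bicyclic molecule with C5 and C7 as its bridgeheads. Three bridges of two atoms each link them: C9 and C11, joined by a double bond; C8 and C2, joined by a double bond; and the ester bridge of C1 and O3, where C1 also carries a carbonyl oxygen.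

What sits at the reacting atoms? C5 carries a fluorine and C7 a hydrogen. Of the alkene carbons in the first bridge, C9 is bonded to C5 and bears the phenyl group, and C11 is bonded to C7 and bears the methyl group.

What does the right side hold? It holds two molecules. The smaller one, `O=[C:1]=[O:3]`, is carbon dioxide, made of C1, O3 and the former carbonyl oxygen, and C1-O3 rises to a double bond. The other, `C[c:11]1[cH:7][cH:2][cH:8][c:5](F)[c:9]1-c1ccccc1`, is a biphenyl whose fluorine- and methyl-bearing benzene ring is built from C5, C8, C2, C7, C11 and C9.

Which bonds of that ring were single in the adduct? C5-C8, C5-C9, C2-C7 and C7-C11 were, and each gains double-bond character.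

A reaction energy is the difference between the separate, relaxed molecules of the two sides; the energies are electronic, in the gas phase; only the level of the energy changes: the geometries are those of B3LYP-D3(BJ)/def2-SVP.

This step's reaction energy reads -52.8 kcal/mol at B3LYP/def2-SVP and -47.2 kcal/mol at B3LYP-D3(BJ)/def2-SVP: the reaction energy shifts by +5.6 kcal/mol.

Within the class, over 367 counted steps, the shift has its median at +5.7 kcal/mol; +5.4 kcal/mol to +6.4 kcal/mol holds eight of ten; this step is among those counted and lies inside that span.

As to a further step of the class, the estimate of the reaction energy at B3LYP-D3(BJ)/def2-SVP is the value at B3LYP/def2-SVP plus 5.7 kcal/mol, allowing 0.7 kcal/mol (how far the span above reaches from its median); the margin is on the shift between the two levels alone, not on how accurate either level is.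

On this step: -52.8 kcal/mol plus 5.7 kcal/mol gives -47.1 kcal/mol, against -47.2 kcal/mol at B3LYP-D3(BJ)/def2-SVP, a gap of 0.1 kcal/mol, inside the margin.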